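`[H]/N=[CH:1]\[CH3:9].C[C:5](C)=[CH:3]N`

The forecaster reasoned that two strong bonds from carbon to hydrogen would have to be loosened with no polar help worth counting, so that the barrier should be high for neutral closed-shell molecules. It reasoned further that the donor would be left as a cumulated system less stable than what it came from, and that the acceptor would win only what saturating a double bond brings. The forecaster concluded that the products should lie above the reactants, and it inferred that the transition state would resemble them and so be late. On the two new bonds, the forecaster thought, probably mistakenly, that the amino group would make C3 apt to pick up H9 from the methyl carbon (an enamine's basic, nucleophilic carbon is the far one, here C5). It therefore expected C3-H9 to be already short at the transition state. The forecaster judged the transfer of H1 to C5 to be less assisted, on that same premise, and hampered by the two methyl groups, so it expected C5-H1 to be still long.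

What can be read off the drawings before any number is asked for? The reactants are `[H]/N=[CH:1]\[CH3:9]` and `C[C:5](C)=[CH:3]N`, the products `N=[C:1]=[CH2:9]` and `C[CH:5](C)[CH2:3]N`. C1-H1 breaks and C9-H9 breaks on one reactant; C5-H1 forms and C3-H9 forms on the other. At the transition state the reacting atoms form a ring of six atoms. What must be known before a number can be trusted is where it comes from.

The RGD1 data set gives the saddle point and the energies: electronic energies at B3LYP-D3/TZVP in the gas phase, each side as the set optimised it, each molecule on its own. Ours, on the set's geometries, are the bond orders (Wiberg, IAO basis) and the IAO charges, at B3LYP-D3(BJ)/def2-SVP. The set assigned the saddle point to this reaction with a trained classifier, and it reports no path followed from it at a DFT level.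

How close is H1 to its new carbon? The optimised saddle point has a C5-H1 distance of 1.30 Å at the transition state. On that distance: the forecast of 1.48 Å for C5-H1 was 0.18 Å too long. And H9? The same structure shows a C3-H9 distance of 1.37 Å. The forecast of 1.32 Å for C3-H9 was 0.05 Å too short, which counts as a hit. The two bonds that break must be asked about as well: C1-H1 at the transition state, 1.44 Å, and C9-H9, 1.41 Å, are about the same.

Lengths alone do not tell how much of each bond is there. The bond orders answer that: the bond order of C3-H9 at the transition state, 0.48, is smaller than that of C5-H1, 0.54, and the bond order of C9-H9 at the transition state, 0.46, is larger than that of C1-H1, 0.38. Set against reactant and product, C5-H1 has made 57% of its change in bond order at the transition state, and C3-H9 has made 51% of its change in bond order. For the breaking pair, C1-H1 has made 59% of its change in bond order, and C9-H9 has made 52% of its change in bond order. Over all four, the four forming and breaking bonds have made 55% of their change in bond order on average. As to where the saddle point stands between the two sides, the blind forecast that the transition state would be late does not hold: the saddle point is central.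

What remains is the energy. The calculation finds a 9.7 kcal/mol reaction energy. For the back reaction it has a reverse barrier of 54.8 kcal/mol above the separate products. In the forward direction there is a 64.4 kcal/mol barrier above the separate reactants. Concerning this height, the blind forecast of 45.0 kcal/mol for the barrier was 19.4 kcal/mol too low.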